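At the reactant end of the path I have two separate molecules on the page, with no new bond between them: the azide `[N-]=[N+]=Nc1ccc(Cl)cc1` and the alkyne `C#Cc1ncco1`. With the reacting atoms labelled, the step I am reading is `Clc1ccc([N:3]=[N+:5]=[N-:2])cc1.c1coc([C:1]#[CH:8])n1>>Clc1ccc(-[n:3]2[n:5][n:2][c:1](-c3ncco3)[cH:8]2)cc1`. The step drawn here, read from left to right, is a 1,3-dipolar cycloaddition of an azide to an alkyne.

Take the azide first. Its chain of three nitrogens runs from N3, which carries the chlorophenyl ring, through N5, with the formal plus charge, to N2, with the formal minus charge. In the alkyne, C1 carries the oxazole ring and C8 carries the terminal hydrogen, and the two carbons share a triple bond. Comparing the two sides of the drawing, two bonds form: N3-C8 and N2-C1. That joins the nitrogen chain to the two alkyne carbons, so a ring closes. The ring in the product has five atoms, N3, N5, N2, C1 and C8, with the chlorophenyl ring on N3, the oxazole ring on C1 and the hydrogen still on C8. The drawing says which atoms end up joined. It says nothing on where the top of the climb comes, or on whether the two new bonds form one after the other.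

First the ground rules for the numbers: energies are given in electronic energy at B3LYP-D3(BJ)/def2-SVP in the gas phase and a barrier is counted from the complex of the two partners, unless something else is named. The bond orders are of Wiberg's kind, in the IAO basis and the charges are IAO charges.

Where along the path does the transition state lie? 31% of the stretch of the path in which the bonds change lies before the transition state. How far have the forming bonds come by then? Early or late is judged here by the bond orders: on average the two forming bonds have come 22% of their way at the transition state (early under 40%, late over 60%), which makes it early; the place on the way, in per cent of the stretch, is a second measure. The pairs to watch there are N3 with C8 and N2 with C1: at 31% of the stretch of the path in which the bonds change, the electronic energy at B3LYP-D3(BJ)/def2-SVP in the gas phase is 22.2 kcal/mol above the complex of the two partners, with N3-C8 at 2.16 Å (bond order 0.29), N2-C1 at 2.23 Å (0.27). This step has to get over a 22.2 kcal/mol barrier above the complex of the two partners, in electronic energy at B3LYP-D3(BJ)/def2-SVP in the gas phase. Right beside it stands a 24.6 kcal/mol barrier above the complex of the two partners, in electronic energy at ωB97M-V/def2-TZVP//B3LYP-D3(BJ)/def2-SVP in the gas phase.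

Do N3-C8 and N2-C1 form one after the other, or do they change as a pair? Along the path N3-C8 and N2-C1 change together. The path has a single stage. Bond by bond, N3-C8 has made half of its change by 56% of the stretch of the path in which the bonds change, and N2-C1 has made half of its change by 56% of that stretch.

Now I look at N3-C8 and N2-C1 again: at 76% of the stretch of the path in which the bonds change, the electronic energy at B3LYP-D3(BJ)/def2-SVP in the gas phase is 14.1 kcal/mol below the complex of the two partners, with N3-C8 at 1.67 Å (bond order 0.93), N2-C1 at 1.68 Å (0.94). At 76% of that stretch the path is not yet at its end: the energy there lies 51.9 kcal/mol above the minimum at the product end of the path. For the whole step the calculation finds a reaction energy that comes to -66.0 kcal/mol between the minima at the two ends of the path, in electronic energy at B3LYP-D3(BJ)/def2-SVP in the gas phase.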